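I start with what the forecaster could see, and what it could not. It had the two structures, the list of bonds that change, the level and the medium. It had no energy, no length and no charge. I take the same seat and look at the step: `CO/[C:8]([CH:3]=[CH2:6])=[CH:4]/[CH:9]=[C:5]=O>>CO[C:8]1=[CH:3][CH2:6][C:5](=O)[CH:9]=[CH:4]1`.

As drawn, from left to right, this step is a six-electron ring closure of a dienylketene to a cyclohexa-2,4-dienone.

I read the chain atom by atom. C8 carries the methoxy group. C8 also carries C3, and C3 is double-bonded to the methylene carbon C6. The other arm of C8 is a double bond to C4. C4 is joined to C9, and C9 is double-bonded to the ketene carbon C5, which holds the oxygen. So the two ends of the chain are C6 and C5. I join them. C5-C6 is the one new bond, and nothing breaks. The product is a six-membered ring with a ketone in it.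

The rest of the chain has to shift. C9-C4 rises to a double bond. C8-C3 rises to a double bond. C5-C9 drops to a single bond. C4-C8 drops to a single bond. C3-C6 drops to a single bond. That is the whole bookkeeping.

Now I retrace the forecaster's reasoning. The forecaster reasoned that the ketene end would make this closure easier than that of an ordinary triene. It argued that C5 would be strongly electrophilic and would need little pyramidalizing on the way up. The forecaster thought the methoxy group on C8 would lower the barrier further. It expected the carbonyl of the product to supply a large driving force. The forecaster concluded that so exothermic a closure should have an early transition state. It expected the forming C5-C6 bond to be still long there, at the long end of the range for such closures. It also expected the barrier to include a cost for coiling the extended conformer into the reactive shape.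

I turn to the calculation. The path crests at a structure with a single imaginary frequency of 528i cm-1. The path runs in one stage.

I follow the new bond. In the finished ring I find a C5-C6 distance of 1.53 Å at the product end of the path. Back at the crest I find a C5-C6 distance of 2.18 Å at the transition state. The forecast of 2.25 Å for C5-C6 was 0.07 Å too long, which counts as a hit.

Next come the electrons. The charges are IAO charges and the bond orders are of Wiberg's kind, in the IAO basis, at B3LYP-D3(BJ)/def2-SVP. At the ketene end I see 0.43 e on C5 at the reactant end of the path and then 0.38 e on C5 at the transition state. At the methylene end I see -0.28 e on C6 at the reactant end of the path and then -0.32 e on C6 at the transition state.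

How far have the bonds come at the crest? The new one shows a bond order of 0.30 for C5-C6. C5-C6 stands at 30% of its change in bond order. The pair bound for double bonds comes next. I note a bond order of 1.27 for C9-C4 and a bond order of 1.22 for C8-C3. The three bound for single bonds are next. I note a bond order of 1.46 for C5-C9, a bond order of 1.48 for C4-C8 and a bond order of 1.59 for C3-C6.

So where on the path does the crest sit? The blind forecast that the transition state would be early holds: the saddle point is early.

Energies now. The level is B3LYP-D3(BJ)/def2-TZVP//B3LYP-D3(BJ)/def2-SVP in the gas phase and the energies are given in electronic energy, unless something else is named; a barrier is counted from the minimum at the reactant end of the path. Closing the ring comes with a reaction energy of -24.6 kcal/mol in electronic energy between the minima at the two ends of the path at B3LYP-D3(BJ)/def2-TZVP//B3LYP-D3(BJ)/def2-SVP in the gas phase.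

Does the medium move the climb? Going from the gas phase to the SMD (solvation model based on density) continuum model of acetonitrile at B3LYP-D3(BJ)/def2-SVP, in electronic energy, moves the barrier, counted from the reactant at its lowest located minimum, by 0.5 kcal/mol, which counts as about the same. I try the other solvent too. Going from the gas phase to the SMD (solvation model based on density) continuum model of toluene at B3LYP-D3(BJ)/def2-SVP, in electronic energy, moves the barrier, counted from the reactant at its lowest located minimum, by 0.8 kcal/mol, which counts as about the same.

Now the height of the climb. On the geometries optimised at B3LYP-D3(BJ)/def2-SVP, the saddle point's and those of the minima on both sides, the barrier in electronic energy above the minimum at the reactant end of the path in the gas phase comes to 8.6 kcal/mol at B3LYP-D3(BJ)/def2-SVP, 11.4 kcal/mol at M06-2X/6-31G(d), 11.8 kcal/mol at ωB97X-D/def2-SVP, 12.9 kcal/mol at ωB97X-D/def2-TZVP and 9.8 kcal/mol at B3LYP-D3(BJ)/def2-TZVP. The blind forecast of 15.0 kcal/mol for the barrier in electronic energy above the minimum at the reactant end of the path at B3LYP-D3(BJ)/def2-TZVP//B3LYP-D3(BJ)/def2-SVP in the gas phase was 5.2 kcal/mol too high.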